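Bonds to make and break in `O=[C:1]1[CH2:7][C:8](c2ccccc2)=[C:5](Cl)[CH2:9][O:6]1>>O=[C:1]=[O:6].Cl[C:5]([C:8](c1ccccc1)=[CH2:7])=[CH2:9]`: C7-C1 breaks and C9-O6 breaks, and no pair of atoms that starts unbonded ends up bonded. The other four changes are at atoms already joined. C7-C8 rises to a double bond, C5-C9 rises to a double bond, O6-C1 rises to a double bond, and C8-C5 drops to a single bond.

Walk round the reactant `O=[C:1]1[CH2:7][C:8](c2ccccc2)=[C:5](Cl)[CH2:9][O:6]1` to keep the labels straight. C1 is the carbonyl carbon of the cyclic ester: it bears the exocyclic oxygen and is bonded to the ring oxygen O6 and to the methylene carbon C7. C7 is bonded to C8, which bears the phenyl group. C8 is double-bonded to C5, which bears the chlorine. C5 is bonded to the second methylene carbon C9, and C9 is bonded to O6, which brings the walk back to the start. So the ring has six atoms, five of them carbon.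

What leaves is C1 with its exocyclic oxygen and O6: carbon dioxide, `O=C=O`. What stays is the four-carbon chain C7, C8, C5, C9, the diene `[CH2:9]=[C:5](Cl)[C:8](=[CH2:7])c1ccccc1`. C7 and C9 are its methylene ends, C8 still bears the phenyl group, and C5 still bears the chlorine. The carbon-chlorine bond and the phenyl ring stand on neither list of changes.

Electron count for my later self: two sigma bonds and one pi bond go, three pi bonds come, so the pairs balance. One neutral molecule goes in, two neutral molecules come out, and no formal charge appears anywhere. All six changes belong to the same step. How high is its saddle point?

Each number in a solvent rests on single points at the gas-phase geometries, in electronic energy at B3LYP-D3(BJ)/def2-SVP, and is set against the gas phase; the barrier is counted from the minimum at the reactant end of the path; up to 0.5 kcal/mol counts as about the same. The calculation finds a barrier of 38.8 kcal/mol in the gas phase for this step. Acetonitrile lowers the barrier by 2.3 kcal/mol in the conductor-like model and lowers it by 1.4 kcal/mol in SMD. Toluene lowers the barrier by 1.2 kcal/mol in the conductor-like model and lowers it by 0.4 kcal/mol in SMD: the second counts as about the same as in the gas phase. Acetonitrile leaves the barrier 1.1 kcal/mol below where toluene leaves it, both in the conductor-like model. By charge is meant the IAO charge. The labelled atoms are the ring atoms C1, C7, C8, C5, C9 and O6 as drawn, and at them C7-C1 and C9-O6 break, C7-C8, C5-C9 and O6-C1 each rise to a double bond, and C8-C5 drops to a single bond. The labelled atoms bear 0.28 e more charge, whatever its sign, at the transition state than at the reactant end of the path. Take 100 steps computed alike whose labelled atoms bear over 0.10 e more charge, signs aside, at the transition state: acetonitrile in the conductor-like model lowers the barrier in 64 of them, leaves it about the same in 20 and raises it in 16; this step is among the 64 with the lower barrier; in SMD acetonitrile lowers this step's barrier.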